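How close does a forecast from the structures alone come to the barrier and the lengths at the transition state of this pyridone step?

The forecaster could see the structures and the bonds that change, and it could see no number of the calculation. The reaction as drawn is `C1CCC[NH+:5]1[C@@]([O-:4])(OCC(F)(F)F)[C@@H]1C[C@H]1c1ccc(-c2cc3n(-c4ccccn4)nc(C)c3cc2)cc1.[nH:2]1cccc[c:1]1=[O:3]>>[OH:4][C@@]([C@H]1[C@@H](C1)c1ccc(-c2ccc3c(c2)n(nc3C)-c2ccccn2)cc1)(OCC(F)(F)F)[N:5]1CCCC1.c1ccc[c:1]([OH:3])[n:2]1`. What happens here is a proton relay via 2-pyridone which converts a zwitterionic tetrahedral adduct into the neutral one. In the substrate, N5 bears H5 and a positive charge, and O4 bears a negative charge, both on one tetrahedral carbon. The pyridone carries H2 on N2 and the carbonyl oxygen O3 on C1. In the products, the former H2 sits on O4 and the former H5 sits on O3. Two bonds form, O4-H2 and H5-O3, and two break, N5-H5 and N2-H2.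

Let us retell the reasoning from those drawings. The forecaster expected one asynchronous concerted event. The forecaster reasoned that O4 would be a far stronger base than the pyridone nitrogen in the gas phase. It reasoned that H2 would move to O4 first and almost without cost. The transfer of H5 from N5 to the developing pyridonate oxygen O3 should then be the remaining feature. The forecaster judged that oxygen to be a much stronger gas-phase base than the tertiary amine. It concluded that this transfer should be favourable and that the transition state should be early with respect to H5. N5-H5 should then be only moderately stretched, and H5-O3 should be long. The forecaster assumed that the pyridone's nitrogen and oxygen would span N5 and O4 well. The barrier should then be mostly the cost of tightening the ring formed by the two transfers and stretching the bonds.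

Now for what the calculation holds. OrbMol v2 (a neural network potential) gave coordinates and energies. The scale is gas-phase electronic energy, from the path's first minimum; at the reactant end the molecules lie together as one complex. The step as a whole has a reaction energy of -1.6 kcal/mol between the minima at either end, where the products lie together as one complex. Its height is the next question. The computation returns a barrier of 4.5 kcal/mol, and the blind guess of 2.5 kcal/mol for the barrier was 2.0 kcal/mol too low. Only one starting conformer and arrangement of the partners was followed.

Next come the bonds, proton by proton. Wiberg bond orders were computed with GFN2-xTB. Take H2 to begin with. The optimised structures show N2-H2 measuring 1.05 Å at the start of the path and N2-H2 at 1.35 Å at the transition state. Its partner bond has O4-H2 at 1.15 Å at the transition state and O4-H2 at 0.99 Å at the path's product end. These two carry a bond order of 0.36 for N2-H2 at the saddle and a bond order of 0.51 for O4-H2. The carbon-oxygen bond of the pyridone has a bond order of 1.37 for O3-C1.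

Now H5. Its bond to N5 has a bond order of 0.69 for N5-H5. The lengths for that bond are N5-H5 at 1.04 Å at the reactant end of the path and N5-H5 at 1.10 Å at the transition state. The forecast of 1.15 Å for N5-H5 lay 0.05 Å too long.

There remains the oxygen side of H5. That contact has a bond order of 0.20 for H5-O3. Its length appears as H5-O3 at 1.00 Å at the product end of the path and H5-O3 at 1.47 Å at the saddle. The forecast of 1.42 Å for H5-O3 was 0.05 Å too short. The potential imitates ωB97M-V in def2-TZVPD. One shift fitted to DFT on related steps lowered the energy of the saddle point by three tenths of a kcal/mol. Zero-point energy is not part of the electronic energies, and a hydrogen moves in this step.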